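A forecaster here could see the structures, the bonds that change, the level and the medium, and it could see no number of the calculation. The structures are these, reactants on the left: `Clc1ccc([CH:6]=[N+:4]=[N-:7])cc1.C[C:2]#[C:8]c1ccco1>>C[C:2]1=[C:8](c2ccco2)[C@@H:6](c2ccc(Cl)cc2)[N:4]=[N:7]1`. The step drawn here, read from left to right, is a 1,3-dipolar cycloaddition of a diazo compound to an alkyne. Partner A is `[N-:7]=[N+:4]=[CH:6]c1ccc(Cl)cc1`, which bears N4, C6 and N7, and partner B is `C[C:2]#[C:8]c1ccco1`, which bears C2 and C8.

What must happen can be read off the drawing. C6 carries the chlorophenyl group and a hydrogen and is bonded to N4, and N4 to the terminal N7. C2 carries the methyl group and C8 the furyl ring. Two bonds form, C6-C8 and N7-C2, and a five-membered ring closes through C6, N4, N7, C2 and C8. C6-N4 drops to a single bond. In the drawn product C2 and C8 share a double bond, and so do N4 and N7.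

How high is the barrier, and what does the top of it look like? The forecaster reasoned that the chlorophenyl group would spread out the electron density of the diazo carbon and raise the barrier somewhat. It thought that an aryl ring on each side of the forming carbon-carbon bond should raise the barrier further. The forecaster reasoned that the diazo carbon would be the nucleophilic end and that C6-C8 should therefore be shorter than N7-C2. It expected the furyl group on C8 to keep that difference small. It judged the transition state to be central.

Before any height can be named, the terms must be fixed: unless something else is named, barriers are counted from the separated molecules and given in electronic energy, in the gas phase, at ωB97M-V/def2-TZVP//B3LYP-D3(BJ)/def2-SVP. What does each partner pay to reach the shape it has at the top? The electronic distortion energy of partner B at B3LYP-D3(BJ)/def2-SVP in the gas phase, 11.7 kcal/mol, is smaller than that of partner A, 17.9 kcal/mol. And what comes back once the two interact? The 17.9 kcal/mol of electronic energy to distort partner A, the 11.7 kcal/mol of electronic energy to distort partner B and the electronic interaction energy of -18.0 kcal/mol between them add up to the barrier of 11.6 kcal/mol in electronic energy above the separated molecules at B3LYP-D3(BJ)/def2-SVP in the gas phase. Set into the terms named above, the calculation arrives at a barrier of 15.0 kcal/mol in electronic energy above the separated molecules at ωB97M-V/def2-TZVP//B3LYP-D3(BJ)/def2-SVP in the gas phase. The blind forecast of 19.0 kcal/mol for the barrier in electronic energy above the separated molecules at ωB97M-V/def2-TZVP//B3LYP-D3(BJ)/def2-SVP in the gas phase was 4.0 kcal/mol too high. And what lies at the end of the path? The whole step comes with a -55.7 kcal/mol reaction energy in electronic energy between the separate, relaxed molecules of the two sides at ωB97M-V/def2-TZVP//B3LYP-D3(BJ)/def2-SVP in the gas phase.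

Does anything interrupt the way there? Along the path the bonds change in one stage. How far apart, then, are the atoms that must bond at the top? The calculation has a C6-C8 distance of 2.27 Å at the transition state and a C6-C8 distance of 1.51 Å at the product end of the path. The blind forecast of 2.24 Å for C6-C8 at the transition state was 0.03 Å too short, which counts as a hit. The other new bond carries an N7-C2 distance of 2.24 Å and an N7-C2 distance of 1.43 Å at the product end of the path. The blind forecast of 2.42 Å for N7-C2 at the transition state was 0.18 Å too long.

Distances leave a further question open: how much bond is present at them? For that the terms must be fixed again: by bond order is meant the Wiberg bond order in the IAO basis, by charge the IAO charge, at B3LYP-D3(BJ)/def2-SVP. The two new contacts stand at a bond order of 0.27 for C6-C8 at the transition state and a bond order of 0.28 for N7-C2. The bonds of the starting molecules stand at a bond order of 1.27 for C6-N4, a bond order of 2.39 for C8-C2 and a bond order of 2.26 for N7-N4. Has charge moved from one molecule to the other by then? Partner A has given up 0.09 e of charge at the transition state, and partner B has taken up 0.09 e of charge at the transition state. How much of the road to the product has been covered at that point? C6-C8 has covered 28% of the way to its product bond order at the transition state, and N7-C2 has covered 25% of the way to its product bond order. The two forming bonds have made 26% of their change in bond order on average. The blind forecast that the transition state would be central does not hold: this is an early transition state.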